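As drawn in `COC(=O)[C:4](C)=[N+:8]=[N-:1].C1[CH:7]=[CH:9]1>>COC(=O)[C@@:4]1(C)[N:8]=[N:1][C@@H:9]2C[C@H:7]12`, the diazo carbon C4 carries a methyl group and a methyl ester group, and it bears no hydrogen. Its neighbour N8 is the central nitrogen of the diazo unit, with a formal positive charge, and N1 is the terminal nitrogen, with a formal negative charge. The second molecule is cyclopropene. Its double bond joins C7 and C9, each of which bears one hydrogen, and a methylene carbon next to both of them closes the three-membered ring. Two bonds form, and they join the ends of the diazo unit to the alkene carbons: C4-C7 forms at the carbon end, and N1-C9 forms at the nitrogen end. C4-N8 drops to a single bond, and C7-C9 drops to a single bond. What is new in the product is a five-membered ring of C4, N8, N1, C9 and C7, in which neither nitrogen carries a formal charge. C4 now bears C7 as its fourth carbon or nitrogen neighbour, and C9 now bears N1.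

This reaction's class has a card (the numbers of one class's reactions, counted together), which rests on 39 reactions of our own computing; each is, as drawn, a 1,3-dipolar cycloaddition of a diazo compound to an alkene; they all pair a diazo compound with an (E)-1,2-disubstituted alkene, a (Z)-1,2-disubstituted or trisubstituted alkene, a cyclopropene, or a doubly activated cyclic alkene; each holds 9 to 12 non-hydrogen atoms in all. The level is ωB97M-V/def2-TZVP//B3LYP-D3(BJ)/def2-SVP in the gas phase, the energies are electronic, and a barrier counts from the separated molecules. The card's median barrier is 10.6 kcal/mol, and eight of ten of its barriers lie between 6.7 kcal/mol and 15.2 kcal/mol. The card checks itself: one member is left out and estimated by the median of the rest, and so each in turn; the mean miss is 2.9 kcal/mol, and for 38% of the members the estimate comes within two kcal/mol. Without this reaction in the count the card's median, its estimate, is 10.8 kcal/mol. The barrier that the calculation finds for this reaction is 10.6 kcal/mol. The range of eight in ten of the card's barriers has this one inside it. The estimate missed by 0.2 kcal/mol, too high; that is smaller than the card's mean error of 2.9 kcal/mol. At the saddle point, C4-C7: between 2.13 Å and 2.32 Å in eight of ten of the card's reactions, 2.21 Å by the card's estimate, 2.29 Å in the calculation; N1-C9: between 2.16 Å and 2.43 Å in eight of ten of the card's reactions, 2.30 Å by the card's estimate, 2.30 Å in the calculation.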